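What can be read with certainty before any energy is known? The drawing: `C1CC1[N+:7](=[CH2:9])[O-:6].Fc1ccc([C:5]#[CH:8])cc1>>Fc1ccc([C:5]2=[CH:8][CH2:9][N:7](C3CC3)[O:6]2)cc1`. N7 stands between O6 and C9 and carries the cyclopropyl group, while C9 is a bare methylene end. Across from them, C5 carries the fluorophenyl ring and C8 carries one hydrogen. The bonds C9-C8 and O6-C5 form, C5-C8 drops from a triple to a double bond, and C9-N7 drops to a single bond. The product holds a five-membered ring.

The step drawn here, read from left to right, is a 1,3-dipolar cycloaddition of a nitrone to an alkyne.

What could be inferred from these structures alone? The forecaster reasoned that the cyclopropyl group should be mostly a spectator. The forecaster judged the fluorine too remote to do much. The forecaster argued that bending the linear alkyne should cost energy, so the barrier should sit a little above that of a comparable alkene. The forecaster expected a product lying below the separated reactants because two pi bonds would be traded for two sigma bonds, and it reasoned that neutralising the formal charges of the nitrone would help.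

Which energy is meant, and counted from where? The setting, unless another is named: electronic energy, ωB97M-V/def2-TZVP//B3LYP-D3(BJ)/def2-SVP, the gas phase, with a barrier measured from the separated molecules. The saddle point stands at a barrier of 12.8 kcal/mol above the separated molecules, in electronic energy at ωB97M-V/def2-TZVP//B3LYP-D3(BJ)/def2-SVP in the gas phase. The blind forecast of 14.0 kcal/mol for the barrier in electronic energy above the separated molecules at ωB97M-V/def2-TZVP//B3LYP-D3(BJ)/def2-SVP in the gas phase came out 1.2 kcal/mol too high, which counts as a hit.

Does that bare number survive once the molecules vibrate? Zero-point energy is the vibrational energy that a molecule keeps even at absolute zero. With it included, the calculation has a barrier of 13.7 kcal/mol above the separated molecules, in electronic energy with zero-point energy at ωB97M-V/def2-TZVP//B3LYP-D3(BJ)/def2-SVP in the gas phase. The next rung is a barrier of 13.4 kcal/mol above the separated molecules, in enthalpy at ωB97M-V/def2-TZVP//B3LYP-D3(BJ)/def2-SVP in the gas phase.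

What happens on the step to free energy? The saddle point then lies at a barrier of 25.0 kcal/mol above the separated molecules, in free energy (harmonic, 1 atm) at ωB97M-V/def2-TZVP//B3LYP-D3(BJ)/def2-SVP in the gas phase. Does the treatment of the low modes matter? The calculation has a barrier of 26.5 kcal/mol above the separated molecules, in free energy (low modes after Grimme, 1 atm) at ωB97M-V/def2-TZVP//B3LYP-D3(BJ)/def2-SVP in the gas phase. And the standard state? One treatment yields a barrier of 23.1 kcal/mol above the separated molecules, in free energy (harmonic, 1 M) at ωB97M-V/def2-TZVP//B3LYP-D3(BJ)/def2-SVP in the gas phase. The other yields a barrier of 24.6 kcal/mol above the separated molecules, in free energy (low modes after Grimme, 1 M) at ωB97M-V/def2-TZVP//B3LYP-D3(BJ)/def2-SVP in the gas phase.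

Where should the count begin? The two partners also form a complex, and from that minimum the calculation places a barrier of 18.1 kcal/mol above the complex of the two partners, in electronic energy at ωB97M-V/def2-TZVP//B3LYP-D3(BJ)/def2-SVP in the gas phase. The free energy from that complex comes out as a barrier of 19.8 kcal/mol above the complex of the two partners, in free energy (low modes after Grimme, 1 M) at ωB97M-V/def2-TZVP//B3LYP-D3(BJ)/def2-SVP in the gas phase. How far apart do the two zeros lie at the level of the geometries? Counted from the complex of the two partners the barrier in electronic energy at B3LYP-D3(BJ)/def2-SVP in the gas phase is 7.3 kcal/mol higher than counted from the separated molecules. Keep basis-set superposition in mind: with a double-zeta basis, partners that sit close use each other's basis functions, so the complex and the saddle point both come out a few kcal/mol too low relative to the separated molecules.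

Where does the step lead? The two sides stand at a reaction energy that comes to -52.4 kcal/mol between the separate, relaxed molecules of the two sides, in electronic energy at ωB97M-V/def2-TZVP//B3LYP-D3(BJ)/def2-SVP in the gas phase. The blind forecast of -40.0 kcal/mol for the reaction energy in electronic energy between the separate, relaxed molecules of the two sides at ωB97M-V/def2-TZVP//B3LYP-D3(BJ)/def2-SVP in the gas phase came out 12.4 kcal/mol too high. The path has a reaction energy that comes to -43.8 kcal/mol between the minima at the two ends of the path, in electronic energy at ωB97M-V/def2-TZVP//B3LYP-D3(BJ)/def2-SVP in the gas phase. Beside it stands a reaction energy that comes to -41.0 kcal/mol between the minima at the two ends of the path, in electronic energy at B3LYP-D3(BJ)/def2-SVP in the gas phase.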